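A trifluoromethoxy group and a chlorine atom sit on the two alkene carbons of the bicyclic ketone in `FC(F)(F)O[C:3]1=[C:6](Cl)[C@H:5]2CC[C@@H:8]1[C:2]2=[O:9]>>[O+:9]#[C-:2].FC(F)(F)O[C:3]1=[CH:8]CC[CH:5]=[C:6]1Cl`. As drawn, from left to right, this step is a cheletropic loss of carbon monoxide from a cyclic ketone to a diene. The ketone has seven ring carbons. C5 and C8 are its two bridgehead carbons, and each bears one hydrogen. Three links join them: the carbonyl carbon C2, a chain of two methylene groups, and the alkene pair C6 and C3. C6 is bonded to C5 and bears the chlorine atom; C3 is bonded to C8 and bears the trifluoromethoxy group through its oxygen. C2 carries O9 and has no substituent beyond its ring bonds to C5 and C8. Two five-membered rings contain C2, and a six-membered ring runs through C3, C6, C5, the two methylene carbons and C8. C5 and C8 are drawn as stereocentres.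

Two bonds break, C5-C2 and C8-C2, and both belong to the carbonyl carbon. C2 and O9 form carbon monoxide: the C2-O9 bond rises to a triple bond, and the drawn product places a formal positive charge on O9 and a formal negative charge on C2. In the same step, C5-C6 rises to a double bond, C3-C8 rises to a double bond, and C6-C3 drops to a single bond. The bonds to chlorine and to the trifluoromethoxy oxygen stay as drawn. The organic product is a six-membered ring with two conjugated double bonds, and C5 and C8 are now alkene carbons with one hydrogen each.

Both barriers count from the reactant at its lowest located minimum, at B3LYP-D3(BJ)/def2-SVP, with geometries and harmonic frequencies of that level, as an ideal gas at 298.15 K and 1 atm; in this class one molecule passes through the saddle point. From electronic to Gibbs free energy a barrier adds three changes: zero-point energy, thermal enthalpy, and entropy times minus the temperature. In electronic energy 33.5 kcal/mol, in free energy 30.3 kcal/mol: this reaction's correction comes to -3.2 kcal/mol. By itself the entropy term is -1.0 kcal/mol: on one molecule's way to the saddle point, translation and nearly all rotation stay as they were. In the 383 reactions counted for this class the median correction is -3.0 kcal/mol, four in five from -3.6 kcal/mol to -2.4 kcal/mol; here it lies inside that range. Taking 3.0 kcal/mol off the electronic barrier of each of these reactions gave the one in free energy to within 0.6 kcal/mol in at least four cases in five: the margin to keep. What the median correction gives here, 30.5 kcal/mol, misses the computed 30.3 kcal/mol by 0.2 kcal/mol: inside the margin.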